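How high is the barrier of `CO/[CH:6]=[CH:7]/[CH:3]=[CH2:4].N#C[C:9](C#N)=[CH2:2]>>CO[C@@H:6]1[CH:7]=[CH:3][CH2:4][CH2:2][C:9]1(C#N)C#N`, and what does its transition state look like?

The forecaster reasoned from the structures alone that one molecule would be rich in electrons and the other poor in them. It reasoned that the methoxy group would raise the highest occupied orbital of its molecule and would put the largest coefficient on C4. The forecaster judged that the two cyano groups would lower the lowest unoccupied orbital of theirs and would gather its coefficient on C2. The forecaster concluded that C4 and C2 should meet as the strong pair, with C6 and C9 as the weak pair. The forecaster argued that negative charge would gather on C9, and that C6 would take on positive character through the lone pairs of its oxygen. From this picture one would expect C4-C2 to be clearly closer at the transition state, and one would expect C6-C9 to stay open for longer. The forecaster reasoned that such a polar pairing should ease the barrier. It expected an early transition state because the second bond and the ring closure would still be to come.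

With those thoughts in mind, let us look patiently at the drawing itself. As drawn, from left to right, this step is a Diels-Alder reaction. Partner A is `[CH2:4]=[CH:3]/[CH:7]=[CH:6]/OC`, which bears C3, C4, C6 and C7, and partner B is `[CH2:2]=[C:9](C#N)C#N`, which bears C2 and C9. C6 bears the methoxy group and C9 bears the two cyano groups, while C4 and C2 are the two methylene ends. Two bonds form, C4-C2 and C6-C9, and a ring of six atoms closes. C4-C3 drops to a single bond, C7-C6 drops to a single bond, C2-C9 drops to a single bond and C3-C7 rises to a double bond.

Start with the frontier orbitals. Between the two molecules, the gap from the HOMO of partner A to the LUMO of partner B at B3LYP-D3(BJ)/def2-SVP, 2.8 eV, is smaller than the gap from the HOMO of partner B to the LUMO of partner A at B3LYP-D3(BJ)/def2-SVP, 8.1 eV.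

Now the height of the climb. For the energies that follow, unless something else is named, an energy here is an electronic energy at ωB97M-V/def2-TZVP on geometries from B3LYP-D3(BJ)/def2-SVP in the gas phase and a barrier is counted from the separated molecules. Keeping the structures of the saddle point and of the minima on both sides as B3LYP-D3(BJ)/def2-SVP gave them, the barrier in electronic energy above the separated molecules in the gas phase is 4.6 kcal/mol at M06-2X/6-311+G(d,p), 6.3 kcal/mol at M06-2X/def2-TZVP and 7.5 kcal/mol at ωB97M-V/def2-TZVP. The blind forecast of 8.0 kcal/mol for the barrier in electronic energy above the separated molecules at ωB97M-V/def2-TZVP//B3LYP-D3(BJ)/def2-SVP in the gas phase lies 0.5 kcal/mol over the calculated value and counts as a hit. Over the whole step, the calculation arrives at a reaction energy of -41.9 kcal/mol in electronic energy between the separate, relaxed molecules of the two sides at ωB97M-V/def2-TZVP//B3LYP-D3(BJ)/def2-SVP in the gas phase.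

Next, the geometry of the saddle point, where the two forming bonds can be read directly. The optimised structure has C4-C2 at 2.04 Å at the transition state. The forecast of 2.05 Å for C4-C2 is 0.01 Å longer than the calculated value and counts as a hit. The second forming bond comes with C6-C9 at 2.86 Å. The forecast of 2.75 Å for C6-C9 is 0.11 Å shorter than the calculated value and counts as a hit. To give these distances a scale, the path ends with C4-C2 at 1.53 Å at the product end of the path and C6-C9 at 1.58 Å.

How far have the bonds come by the saddle point? Bond orders are Wiberg bond orders in the IAO basis and charges are IAO charges, at B3LYP-D3(BJ)/def2-SVP. Back at the saddle point, the two forming bonds show a bond order of 0.48 for C4-C2 at the transition state and a bond order of 0.09 for C6-C9. Within partner A, the calculation has a bond order of 1.35 for C3-C7, a bond order of 1.43 for C4-C3 and a bond order of 1.48 for C7-C6. On partner B there is a bond order of 1.36 for C2-C9. Along the path itself, the path runs in two stages through a single transition state, with no minimum between them. The saddle point carries a synchronicity of 0.35 at the transition state. Set against the whole path, C4-C2 has made 45% of its change in bond order at the transition state, and C6-C9 has made 9% of its change in bond order. On average the two forming bonds stand at 27% of their change in bond order. The blind forecast that the transition state would be early holds: the saddle point is early.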